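Notes to self, one step to take apart: `Br/[CH:5]=[CH:8]/[CH:1]=[CH2:9].CC[C:6](C=O)=[CH2:7]>>CC[C@@:6]1(C=O)[CH2:9][CH:1]=[CH:8][C@H:5](Br)[CH2:7]1`.

Two bonds have to be made, C9-C6 and C5-C7, and nothing is drawn as breaking outright. The rest is reshuffling: C9-C1 drops to a single bond, C8-C5 drops to a single bond, C6-C7 drops to a single bond, and C1-C8 rises to a double bond. Reading round the product, C9, C1, C8, C5, C7 and C6 close a ring of six atoms, with bromine on C5 and the formyl and ethyl groups both on C6. The step drawn here, read from left to right, is a Diels-Alder reaction. The transition state is endo, with formyl as the reference group, and s-cis at the carbonyl on C6.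

Now the real question for these notes. How high is the saddle point between these two ends, and how far does that number move when only the bookkeeping changes? Which quantity is being quoted whenever somebody says "the barrier"?

Starting convention: what follows is electronic energy at ωB97M-V/def2-TZVP on geometries from B3LYP-D3(BJ)/def2-SVP in the gas phase, with each barrier counted from the separated molecules, wherever nothing else is named. On that footing the step has a barrier of 19.8 kcal/mol above the separated molecules, in electronic energy at ωB97M-V/def2-TZVP//B3LYP-D3(BJ)/def2-SVP in the gas phase.

Now walk through the kinds of energy, one rung at a time, with the same saddle point throughout. The first rung is a barrier of 21.5 kcal/mol above the separated molecules, in electronic energy with zero-point energy at ωB97M-V/def2-TZVP//B3LYP-D3(BJ)/def2-SVP in the gas phase. The next rung is a barrier of 20.7 kcal/mol above the separated molecules, in enthalpy at ωB97M-V/def2-TZVP//B3LYP-D3(BJ)/def2-SVP in the gas phase. Then comes a barrier of 34.9 kcal/mol above the separated molecules, in free energy (harmonic, 1 atm) at ωB97M-V/def2-TZVP//B3LYP-D3(BJ)/def2-SVP in the gas phase.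

The low-mode treatment needs a reminder for later: after Grimme, each vibration's entropy lies between that of a harmonic oscillator and that of a free rotor, the softer the vibration the closer to the rotor, while zero-point energy and enthalpy stay harmonic. With that treatment the step shows a barrier of 35.4 kcal/mol above the separated molecules, in free energy (low modes after Grimme, 1 atm) at ωB97M-V/def2-TZVP//B3LYP-D3(BJ)/def2-SVP in the gas phase.

Last choice among the kinds, the standard state. Changing it brings a barrier of 33.0 kcal/mol above the separated molecules, in free energy (harmonic, 1 M) at ωB97M-V/def2-TZVP//B3LYP-D3(BJ)/def2-SVP in the gas phase. The low-mode version of the same change brings a barrier of 33.5 kcal/mol above the separated molecules, in free energy (low modes after Grimme, 1 M) at ωB97M-V/def2-TZVP//B3LYP-D3(BJ)/def2-SVP in the gas phase.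

Next, keep the geometries and swap the level. With the saddle point and the minima on both sides kept as optimised at B3LYP-D3(BJ)/def2-SVP, the barrier in electronic energy above the separated molecules in the gas phase comes to 13.2 kcal/mol at B3LYP-D3(BJ)/def2-SVP, 15.9 kcal/mol at M06-2X/6-31G(d), 21.0 kcal/mol at ωB97X-D/def2-TZVP and 19.8 kcal/mol at ωB97M-V/def2-TZVP. Set against the level that supplied the geometries, in electronic energy in the gas phase, the change from B3LYP-D3(BJ)/def2-SVP to M06-2X/6-31G(d)//B3LYP-D3(BJ)/def2-SVP raises the barrier, counted from the separated molecules, by 2.7 kcal/mol. For the other range-separated option, in electronic energy in the gas phase, the change from B3LYP-D3(BJ)/def2-SVP to ωB97X-D/def2-TZVP//B3LYP-D3(BJ)/def2-SVP raises the barrier, counted from the separated molecules, by 7.8 kcal/mol.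

Where does the step lead? The path has a -36.1 kcal/mol reaction energy between the minima at the two ends of the path, in electronic energy at B3LYP-D3(BJ)/def2-SVP in the gas phase. It also has a -39.8 kcal/mol reaction energy between the minima at the two ends of the path, in electronic energy at ωB97M-V/def2-TZVP//B3LYP-D3(BJ)/def2-SVP in the gas phase.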